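Student: When the cyano group hops from one ring carbon of this pyrazole to the next, what does the path look like and how high is the climb?

Tutor: Start with the drawing, `C[c:7]1[n:1][nH:6][c:8]([C:5]#N)[cH:9]1`. It is a ring of five atoms. C8 carries the cyano group through its carbon C5 and is bonded to N6, which bears a hydrogen. C9 sits next to C8 and carries only a hydrogen. C7, on the other side of C9, holds the methyl group and is bonded to N1. In the product, `C[C:7]1=[N:1][NH+:6]=[C-:8][CH:9]1[C:5]#N`, the cyano group stands on C9, which now has four single bonds. C8 is drawn with a negative charge and N6 with a positive one. Reading one drawing against the other, C9-C5 forms and C8-C5 breaks. The reacting atoms C8, C9 and C5 make a ring of three atoms at the transition state.

What would one say from the structures alone? The forecaster reasoned that the ring would give up its cyclic conjugation and that a charge-separated product would result. It thought that the bridging help offered by the cyano carbon should be smaller than that penalty. The reaction was therefore expected to be strongly endothermic, and the forecaster inferred that the transition state should be late. The forecaster argued that the two bonds share the same migrating carbon, so they should change together. The forecaster pictured a single bridged passage, so the path was expected to run in one stage. To the forecaster the endothermic balance and the cost of the three-centre geometry should set the barrier.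

Now walk the path. Two conventions are needed: energies are given in electronic energy at B3LYP-D3(BJ)/def2-SVP in the gas phase, unless something else is named, and a barrier is counted from the minimum at the reactant end of the path; and charges are IAO charges and bond orders are Wiberg bond orders in the IAO basis. On the reactant side, look at how close C5 has come to C9 and what remains of its tie to C8: at 24% of the stretch of the path in which the bonds change the electronic energy at B3LYP-D3(BJ)/def2-SVP in the gas phase is 65.4 kcal/mol above the minimum at the reactant end of the path, with C9-C5 at 1.86 Å (bond order 0.25), C8-C5 at 1.48 Å (0.99). The next thing to find is the summit. In the calculation the transition state comes at 57% of the stretch of the path in which the bonds change. The height there comes out as an 81.0 kcal/mol barrier in electronic energy above the minimum at the reactant end of the path at B3LYP-D3(BJ)/def2-SVP in the gas phase. A single-point energy on the same geometry gives a 78.8 kcal/mol barrier in electronic energy above the minimum at the reactant end of the path at ωB97M-V/def2-TZVP//B3LYP-D3(BJ)/def2-SVP in the gas phase. Beyond the summit, look again at the same two distances: at 73% of the stretch of the path in which the bonds change the electronic energy at B3LYP-D3(BJ)/def2-SVP in the gas phase is 77.3 kcal/mol above the minimum at the reactant end of the path, with C9-C5 at 1.51 Å (bond order 0.89), C8-C5 at 1.87 Å (0.30).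

With the path walked, the forecast can be checked. On the height, the blind forecast of 62.0 kcal/mol for the barrier in electronic energy above the minimum at the reactant end of the path at B3LYP-D3(BJ)/def2-SVP in the gas phase was 19.0 kcal/mol too low. As for where the summit stands, the blind forecast that the transition state would be late does not hold: judged by how far the bond changes have come, the transition state is central. The forecast that the path would run in one stage holds: the path runs in one stage. Now the sequence of the two bonds. For the forming bond, C9-C5 is half changed at 44% of the stretch of the path in which the bonds change, and for the breaking one, C8-C5 is half changed at 57% of that stretch. The blind forecast that the two bonds would change together along the path has the numbers leaning against it: they put the forming bond C9-C5 ahead, though not by enough on every measure for a firm call.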